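In `Cl[C:9]#[N+:6][O-:3].COC(=O)[C:4](C(F)(F)F)=[O:1]>>COC(=O)[C@:4]1(C(F)(F)F)[O:3][N:6]=[C:9](Cl)[O:1]1`, which bonds have to be made, and which are gone?

Two bonds have to be made, C9-O1 and O3-C4, and no atom leaves either partner. The step drawn here, read from left to right, is a 1,3-dipolar cycloaddition of a nitrile oxide to a carbonyl group.

Take the left side. The nitrile oxide `[O-:3][N+:6]#[C:9]Cl` has a chlorine on C9 and a triple bond from C9 to N6. N6 bears the formal plus charge, and O3, joined to N6 by a single bond, bears the formal minus charge. The carbonyl partner `COC(=O)[C:4](=[O:1])C(F)(F)F` has a double bond from C4 to O1, and C4 also carries a trifluoromethyl group and a methyl ester group.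

On the right side stands one molecule, `COC(=O)[C@:4]1(C(F)(F)F)[O:3][N:6]=[C:9](Cl)[O:1]1`, with a ring of five atoms: C4, O3, N6, C9 and O1. No bond breaks outright in the drawing. O1-C4 drops to a single bond, and C9-N6, triple in the nitrile oxide, is drawn double in the ring. Neither N6 nor O3 bears a formal charge in the product. C9 carries the chlorine as its ring substituent. C4 has four different groups, namely O1, O3, the trifluoromethyl group and the ester group, and it is drawn with one defined configuration.

The comparison is of electronic energies in the gas phase; reaction energies are differences between the separate, relaxed molecules of the two sides; both levels are run on one set of geometries, from B3LYP-D3(BJ)/def2-SVP. The reaction energy of this step is -36.7 kcal/mol at B3LYP/def2-SVP, -42.1 kcal/mol at B3LYP-D3(BJ)/def2-SVP: the reaction energy shifts by -5.4 kcal/mol. Within the class, over 73 counted steps, shifts run from -5.7 kcal/mol to -4.2 kcal/mol in eight cases of ten, with a median of -5.1 kcal/mol; this step, one of those counted, lies inside that span. Given a further step of the class, the estimate of the reaction energy at B3LYP-D3(BJ)/def2-SVP is the value at B3LYP/def2-SVP less 5.1 kcal/mol, give or take 0.9 kcal/mol (how far the span above reaches from its median); the margin tells how well the one level can stand in for the other in this class, not how accurate either is. For this step the rule yields -36.7 kcal/mol less 5.1 kcal/mol, that is -41.8 kcal/mol, against -42.1 kcal/mol at B3LYP-D3(BJ)/def2-SVP; the difference, 0.3 kcal/mol, is inside the margin. With the geometries unchanged, a better level, ωB97M-V/def2-TZVP, gives this step a reaction energy of -50.1 kcal/mol.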